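Which bonds have to be made and broken in `C#[C:7][CH2:6][NH:2][C:5](N)=O>>[NH:2]=[CH2:6].C#[C:7][C:5](N)=O`? C5-C7 forms. C6-C7 breaks, and N2-C5 breaks. C6-N2 rises to a double bond. Read from the drawing, the carbonyl carbon C5 of `C#[C:7][CH2:6][NH:2][C:5](N)=O` parts from N2 and ends up joined to the alkyne carbon C7, while C6 and N2 stay joined and leave as `[CH2:6]=[NH:2]`. What remains is `C#[C:7][C:5](N)=O`, with its amide group on C7. All four changes belong to the same step, and at the saddle point the reacting atoms form a ring of four atoms: C5, C7, C6 and N2.

A barrier for this step is always a barrier at some level, and a sceptic asks which one. The saddle point and the minima on both sides were optimised at B3LYP-D3(BJ)/def2-SVP, in the gas phase. Every other level named here is a single point on those same geometries.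

Two matters are open. What does each change of level do to the barrier, and in which direction? And how high is the barrier at each level? One convention covers all that comes: energies are given in electronic energy at B3LYP-D3(BJ)/def2-SVP in the gas phase, unless something else is named, and a barrier is counted from the minimum at the reactant end of the path.

The shifts have to be known before the barriers themselves. What is the dispersion term worth on this saddle point? At B3LYP-D3(BJ)/def2-SVP, in electronic energy, the D3(BJ) dispersion term lowers the barrier, counted from the minimum at the reactant end of the path, by 2.0 kcal/mol. Does a change of both functional and basis set move the number? Going from B3LYP-D3(BJ)/def2-SVP to M06-2X/def2-TZVP//B3LYP-D3(BJ)/def2-SVP, in electronic energy in the gas phase, moves the barrier, counted from the minimum at the reactant end of the path, by 0.8 kcal/mol, which counts as about the same. And the remaining level? Going from B3LYP-D3(BJ)/def2-SVP to ωB97M-V/def2-TZVP//B3LYP-D3(BJ)/def2-SVP, in electronic energy in the gas phase, moves the barrier, counted from the minimum at the reactant end of the path, by 0.6 kcal/mol, which counts as about the same.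

Now for the heights themselves, since a shift alone says nothing of where the saddle point stands. The step carries a barrier of 92.1 kcal/mol in electronic energy above the minimum at the reactant end of the path at B3LYP-D3(BJ)/def2-SVP in the gas phase. The next entry is a barrier of 94.1 kcal/mol in electronic energy above the minimum at the reactant end of the path at B3LYP/def2-SVP//B3LYP-D3(BJ)/def2-SVP in the gas phase. Then comes a barrier of 93.0 kcal/mol in electronic energy above the minimum at the reactant end of the path at M06-2X/def2-TZVP//B3LYP-D3(BJ)/def2-SVP in the gas phase. The remaining single point gives a barrier of 91.5 kcal/mol in electronic energy above the minimum at the reactant end of the path at ωB97M-V/def2-TZVP//B3LYP-D3(BJ)/def2-SVP in the gas phase.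

One question remains, and it concerns the two ends of the path and leaves the saddle point aside. What separates the minimum of the reactant from the minimum of the two products? The calculation arrives at a 31.4 kcal/mol reaction energy in electronic energy between the minima at the two ends of the path at B3LYP-D3(BJ)/def2-SVP in the gas phase. Beside it stands a 30.9 kcal/mol reaction energy in electronic energy between the minima at the two ends of the path at B3LYP/def2-SVP//B3LYP-D3(BJ)/def2-SVP in the gas phase. The next single point yields a 32.1 kcal/mol reaction energy in electronic energy between the minima at the two ends of the path at M06-2X/def2-TZVP//B3LYP-D3(BJ)/def2-SVP in the gas phase. The remaining one closes with a 30.6 kcal/mol reaction energy in electronic energy between the minima at the two ends of the path at ωB97M-V/def2-TZVP//B3LYP-D3(BJ)/def2-SVP in the gas phase.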